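Student: If a paper quotes one barrier for this ring closure, how much does that number move when the level of theory changes?

Tutor: Let us begin with the drawn structures. The reactant is `C[C:6](=[C:7]=N)/[CH:2]=[CH:8]\O`. C6 carries a methyl group and is doubly bonded to C7, and C7 is in turn doubly bonded to a nitrogen that bears one hydrogen. C6 is also joined to C2, and C2 is doubly bonded to C8, the carbon with the hydroxyl group. The product is `[H]/N=[C:7]1/[C:6](C)=[CH:2][CH:8]1O`. Here C8 is joined to C7, so a ring of four carbons has closed. The one new bond is C8-C7, which forms. C6-C7 drops to a single bond, C6-C2 rises to a double bond, and C8-C2 drops to a single bond. The nitrogen keeps its double bond to C7 and now stands outside the ring, while the hydroxyl group stays on C8 and the methyl group on C6. At the saddle point the reacting atoms form a ring of four atoms.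

Before any energy, one convention: unless something else is named, an energy here is an electronic energy at B3LYP-D3(BJ)/def2-SVP in the gas phase, and a barrier is counted from the minimum at the reactant end of the path. The saddle point and the minima on both sides were optimised there, and every other level is a single point on those structures.

How high is the climb at the geometry's own level? The calculation finds a 41.7 kcal/mol barrier in electronic energy above the minimum at the reactant end of the path at B3LYP-D3(BJ)/def2-SVP in the gas phase, and beside it stands a reaction energy of 2.5 kcal/mol in electronic energy between the minima at the two ends of the path at B3LYP-D3(BJ)/def2-SVP in the gas phase.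

What does the number become when the dispersion term is left out? The answer is a 42.0 kcal/mol barrier in electronic energy above the minimum at the reactant end of the path at B3LYP/def2-SVP//B3LYP-D3(BJ)/def2-SVP in the gas phase. Put as a shift, at B3LYP-D3(BJ)/def2-SVP, in electronic energy, the D3(BJ) dispersion term moves the barrier, counted from the minimum at the reactant end of the path, by 0.3 kcal/mol, which counts as about the same.

Next in line is a level with another name for both parts. Its single points yield a 44.0 kcal/mol barrier in electronic energy above the minimum at the reactant end of the path at M06-2X/def2-TZVP//B3LYP-D3(BJ)/def2-SVP in the gas phase, with a reaction energy of 0.9 kcal/mol in electronic energy between the minima at the two ends of the path at M06-2X/def2-TZVP//B3LYP-D3(BJ)/def2-SVP in the gas phase. Against the starting level, going from B3LYP-D3(BJ)/def2-SVP to M06-2X/def2-TZVP//B3LYP-D3(BJ)/def2-SVP, in electronic energy in the gas phase, raises the barrier, counted from the minimum at the reactant end of the path, by 2.4 kcal/mol.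

The remaining level comes out with a 42.4 kcal/mol barrier in electronic energy above the minimum at the reactant end of the path at ωB97M-V/def2-TZVP//B3LYP-D3(BJ)/def2-SVP in the gas phase, and for the two ends of the path it has a reaction energy of -1.9 kcal/mol in electronic energy between the minima at the two ends of the path at ωB97M-V/def2-TZVP//B3LYP-D3(BJ)/def2-SVP in the gas phase. As for the barrier, going from B3LYP-D3(BJ)/def2-SVP to ωB97M-V/def2-TZVP//B3LYP-D3(BJ)/def2-SVP, in electronic energy in the gas phase, moves the barrier, counted from the minimum at the reactant end of the path, by 0.7 kcal/mol, which counts as about the same.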